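`C[C:4]1=[C:7](C)[C@H:1](c2ccoc2)[C:6]1=O`

The bonds to mark are C6-C1, C6-C4, C7-C1 and C4-C7, and here they stand in the reaction as drawn: `C[C:4]1=[C:7](C)[C@H:1](c2ccoc2)[C:6]1=O>>C[C:4](/[C:7](C)=[CH:1]\c1ccoc1)=[C:6]=O`. What do you see on the left? You see a four-membered ring made of C1, C6, C4 and C7. C6 is the carbonyl carbon. C4 and C7 share the ring's double bond, and each of them carries a methyl group. C1 is the saturated ring carbon: it holds one hydrogen and a furan ring, attached at that ring's third position, and as drawn it is a stereocentre.

Now look at the right-hand side. What has gone? The four-membered ring has gone. C6-C1 breaks. Does any new bond form between atoms that were unconnected? None does, so you are looking at a ring opening and nothing else. What happens to the other three bonds? C6-C4 rises to a double bond. C6 now has a double bond on each side, one to C4 and one to its oxygen: you have a ketene. C7-C1 rises to a double bond, and C4-C7 drops to a single bond. The methyl groups stay on C4 and C7, and the hydrogen and the furan ring stay on C1, which is now an alkene carbon and no stereocentre. None of the furan ring's atoms carries a label in the reaction. You can now follow one open chain from the oxygen through C6, C4 and C7 to C1, with the furan ring at its end.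

So how high is the barrier to opening this ring?

No structure was relaxed in a solvent: each number there rests on single points at the gas-phase geometries and is set against the gas phase; energies are electronic, at B3LYP-D3(BJ)/def2-SVP, the barrier counted from the minimum at the reactant end of the path; 0.5 kcal/mol or less counts as about the same. For this ring opening the calculation finds a barrier of 28.0 kcal/mol in the gas phase. With the conductor-like model, acetonitrile raises the barrier by 1.2 kcal/mol; toluene raises it by 0.7 kcal/mol. With SMD, acetonitrile raises the barrier by 1.4 kcal/mol; toluene raises it by 1.2 kcal/mol. For each solvent the two continuum models, the conductor-like one and SMD, give barriers within 0.5 kcal/mol of each other. Charges are IAO charges. The labelled atoms are C1, the ring carbon bearing the furan ring, C6, the carbonyl carbon, and C4 and C7, the two carbons bearing methyl groups; at them C6-C1 breaks, C6-C4 and C7-C1 rise to double bonds, and C4-C7 drops to a single bond. Signs aside, the labelled atoms bear 0.19 e more charge at the transition state than at the reactant end of the path. Of every 100 steps computed alike whose labelled atoms bear over 0.10 e more charge, signs aside, at the transition state, acetonitrile in the conductor-like model lowers the barrier in 64, leaves it about the same in 20 and raises it in 16: this step is one of the 16 with the higher barrier; in SMD acetonitrile raises this step's barrier.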